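In `COC[C:7](C1CCC1)=[O+:2][BH3-:4]>>COC[C@@H:7](C1CCC1)[O:2][BH2:4]`, the bond H4-C7 has to form and the bond B4-H4 has to break. The step drawn here, read from left to right, is a hydride shift from boron to carbon in the Lewis adduct of a borane and a carbonyl compound. On the left, C7 carries the methoxymethyl group and a four-membered carbon ring and is drawn double to O2, which bears a positive formal charge, while B4 bears a negative one. On the right, C7-O2 drops to a single bond, C7 holds the former H4, and both formal charges are gone. The saddle point and the minima on both sides were optimised at B3LYP-D3(BJ)/def2-SVP in gas phase, and every other level named below is a single point on those geometries. How high is the barrier to carrying H4 from B4 to C7, what reaction energy belongs to the step, and how far do these two numbers differ from level to level? The level is B3LYP-D3(BJ)/def2-SVP in the gas phase and the energies are given in electronic energy, unless something else is named; a barrier is counted from the reactant at its lowest located minimum. Carrying H4 over to C7 costs a barrier in electronic energy above the reactant at its lowest located minimum at B3LYP-D3(BJ)/def2-SVP in the gas phase that comes to 17.0 kcal/mol. From left to right, the step has a reaction energy in electronic energy between the separate, relaxed molecules of the two sides at B3LYP-D3(BJ)/def2-SVP in the gas phase that comes to -31.8 kcal/mol. One single point changes the basis set alone and yields a barrier in electronic energy above the reactant at its lowest located minimum at B3LYP-D3(BJ)/6-31G(d)//B3LYP-D3(BJ)/def2-SVP in the gas phase that comes to 15.6 kcal/mol. For the two sides it yields a reaction energy in electronic energy between the separate, relaxed molecules of the two sides at B3LYP-D3(BJ)/6-31G(d)//B3LYP-D3(BJ)/def2-SVP in the gas phase that comes to -31.8 kcal/mol. In electronic energy in the gas phase, the change from B3LYP-D3(BJ)/def2-SVP to B3LYP-D3(BJ)/6-31G(d)//B3LYP-D3(BJ)/def2-SVP lowers the barrier, counted from the reactant at its lowest located minimum, by 1.4 kcal/mol. Two further single points share another functional and differ in basis set. The pair opens with a barrier in electronic energy above the reactant at its lowest located minimum at M06-2X/6-311+G(d,p)//B3LYP-D3(BJ)/def2-SVP in the gas phase that comes to 14.1 kcal/mol. Alongside stands a reaction energy in electronic energy between the separate, relaxed molecules of the two sides at M06-2X/6-311+G(d,p)//B3LYP-D3(BJ)/def2-SVP in the gas phase that comes to -35.6 kcal/mol. In electronic energy in the gas phase, the change from B3LYP-D3(BJ)/def2-SVP to M06-2X/6-311+G(d,p)//B3LYP-D3(BJ)/def2-SVP lowers the barrier, counted from the reactant at its lowest located minimum, by 2.9 kcal/mol. The partner in this pair has a barrier in electronic energy above the reactant at its lowest located minimum at M06-2X/def2-TZVP//B3LYP-D3(BJ)/def2-SVP in the gas phase that comes to 14.6 kcal/mol. For the two sides it has a reaction energy in electronic energy between the separate, relaxed molecules of the two sides at M06-2X/def2-TZVP//B3LYP-D3(BJ)/def2-SVP in the gas phase that comes to -34.8 kcal/mol. In electronic energy in the gas phase, the change from B3LYP-D3(BJ)/def2-SVP to M06-2X/def2-TZVP//B3LYP-D3(BJ)/def2-SVP lowers the barrier, counted from the reactant at its lowest located minimum, by 2.4 kcal/mol. The last two single points share a third functional and again differ in basis set. Here the step has a barrier in electronic energy above the reactant at its lowest located minimum at ωB97X-D/6-311+G(d,p)//B3LYP-D3(BJ)/def2-SVP in the gas phase that comes to 14.3 kcal/mol. The two sides are then separated by a reaction energy in electronic energy between the separate, relaxed molecules of the two sides at ωB97X-D/6-311+G(d,p)//B3LYP-D3(BJ)/def2-SVP in the gas phase that comes to -33.2 kcal/mol. In electronic energy in the gas phase, the change from B3LYP-D3(BJ)/def2-SVP to ωB97X-D/6-311+G(d,p)//B3LYP-D3(BJ)/def2-SVP lowers the barrier, counted from the reactant at its lowest located minimum, by 2.7 kcal/mol. The final entry is a barrier in electronic energy above the reactant at its lowest located minimum at ωB97X-D/def2-TZVP//B3LYP-D3(BJ)/def2-SVP in the gas phase that comes to 14.8 kcal/mol. With it goes a reaction energy in electronic energy between the separate, relaxed molecules of the two sides at ωB97X-D/def2-TZVP//B3LYP-D3(BJ)/def2-SVP in the gas phase that comes to -32.5 kcal/mol. In electronic energy in the gas phase, the change from B3LYP-D3(BJ)/def2-SVP to ωB97X-D/def2-TZVP//B3LYP-D3(BJ)/def2-SVP lowers the barrier, counted from the reactant at its lowest located minimum, by 2.2 kcal/mol.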